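A forecaster was given what can be drawn: the structures, the bonds that change, the level, the medium and the question, with no number of the calculation in view. The reaction in front of that reader is `O=[S:3]1(=O)[CH2:9][CH:6]=[C:1](c2ncco2)[CH2:5]1>>O=[S:3]=O.c1coc([C:1]([CH:6]=[CH2:9])=[CH2:5])n1`. The step drawn here, read from left to right, is a cheletropic loss of sulfur dioxide from a 3-sulfolene to a diene.

The reactant is a five-membered ring with one sulfur atom, and that sulfur carries two oxygen atoms. Inside the ring, S3 is bonded to the two methylene carbons C9 and C5. C9 is bonded to C6, C6 is double-bonded to C1, and C1 is bonded to C5 and carries the oxazole ring. The bonds C9-S3 and C5-S3 break. C9-C6 rises to a double bond, C1-C5 rises to a double bond, and C6-C1 drops to a single bond. The products are sulfur dioxide and a diene with the oxazole ring on C1. The two ends of the ring differ in their neighbours: C5 is attached to the substituted carbon C1, and C9 is attached to C6, which carries a hydrogen.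

The forecaster reasoned that the two bonds to sulfur would be inequivalent. It reasoned that the oxazole ring could stabilize developing radical or partial charge character at C1 through conjugation. It argued that, as C5-S3 lengthened, the incipient C1-C5 double bond and any residual spin at C1 should be delocalized into that ring, but it was mistaken about the spin, which breaking C5-S3 would put on C5 and C6, the ends of an allyl unit, and not on the middle carbon C1 or its oxazole ring. On the forecaster's premise, C5-S3 was expected to be the longer of the two bonds at the transition state. For the barrier, the forecaster assumed that an unsubstituted sulfolene would give the starting estimate. It expected the oxazole ring to trim that barrier, because the transition state would gain conjugation that the reactant would lack. The forecaster judged the transition state to be central. The diene should be only partly formed there, and the sulfur dioxide should still be bent and interacting with it.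

The calculation takes up these questions in turn, starting with the height of the step. As a convention, energies are given in electronic energy with zero-point energy at PBE0-D3(BJ)/def2-TZVP//B3LYP-D3(BJ)/def2-SVP in the gas phase, unless something else is named, and a barrier is counted from the reactant at its lowest located minimum. For this loss of sulfur dioxide the calculation gives a barrier of 30.8 kcal/mol in electronic energy with zero-point energy above the reactant at its lowest located minimum at PBE0-D3(BJ)/def2-TZVP//B3LYP-D3(BJ)/def2-SVP in the gas phase. The blind forecast of 32.0 kcal/mol for the barrier in electronic energy with zero-point energy above the reactant at its lowest located minimum at PBE0-D3(BJ)/def2-TZVP//B3LYP-D3(BJ)/def2-SVP in the gas phase was 1.2 kcal/mol too high, which counts as a hit. Next comes a 24.4 kcal/mol reaction energy in electronic energy with zero-point energy between the separate, relaxed molecules of the two sides at PBE0-D3(BJ)/def2-TZVP//B3LYP-D3(BJ)/def2-SVP in the gas phase.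

The geometry of the ring is the next matter. The two bonds to sulfur begin from a C9-S3 distance of 1.84 Å at the reactant end of the path and a C5-S3 distance of 1.84 Å. At the C9 end the optimised structure has a C9-S3 distance of 2.49 Å at the transition state. The forecast of 2.40 Å for C9-S3 was 0.09 Å too short, which counts as a hit. At the C5 end it has a C5-S3 distance of 2.15 Å. The forecast of 2.48 Å for C5-S3 was 0.33 Å too long. C9-S3 at the transition state, 2.49 Å, is longer than C5-S3, 2.15 Å.

How far each bond has come is a question for the electronic structure, and bond orders are Wiberg bond orders in the IAO basis and charges are IAO charges, at B3LYP-D3(BJ)/def2-SVP. For the two bonds to sulfur the calculation has a bond order of 0.26 for C9-S3 at the transition state and a bond order of 0.45 for C5-S3. C9-S3 has covered 65% of the way to its product bond order, and C5-S3 has covered 42% of the way to its product bond order. The two breaking bonds have made 53% of their change in bond order on average. In the carbon chain the values are a bond order of 1.48 for C9-C6, a bond order of 1.27 for C1-C5 and a bond order of 1.39 for C6-C1. The charge on sulfur is traced by S3 with a charge of 1.92 e at the reactant end of the path and S3 with a charge of 1.53 e at the transition state. The methylene end at C9 pairs C9 with a charge of -0.44 e at the reactant end of the path with C9 with a charge of -0.30 e at the transition state. The end at C5 pairs C5 with a charge of -0.44 e at the reactant end of the path with C5 with a charge of -0.34 e at the transition state.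

On the sequence of events, along the path C9-S3 changes before C5-S3, and the path runs in one stage. At the transition state, C9-S3 is further along than C5-S3. The step has a synchronicity of 0.78 at the transition state. On the position along the path, the blind forecast that the transition state would be central holds: this is a central transition state. For steps of this kind the more reliable ωB97M-V/def2-TZVP puts the reaction energy about 7 kcal/mol lower than PBE0-D3(BJ)/def2-TZVP does, which would make it about +17 kcal/mol with zero-point energy for this step.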